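Which bonds have to be made and broken in `COC(OC)[C:4](=[S:7])[O:1][c:3]1ccccc1>>COC(OC)[C:4]([S:7][c:3]1ccccc1)=[O:1]`? C3-S7 has to form and C3-O1 has to break.

The step drawn here, read from left to right, is a 1,3 shift of an aryl group from oxygen to sulfur in O-aryl thiono compounds.

What does the reactant hold at C4? This carbon carries a double bond to S7, a single bond to O1, and a single bond to a carbon bearing two methoxy groups and one hydrogen.

What stands at the other reacting atoms? O1 links C4 to C3, and C3 is the ring carbon of an unsubstituted phenyl group, with two ring carbons as its neighbours. S7 is terminal, bonded to C4 alone.

What is new in the product? S7 now links C4 to C3, and the phenyl group is bonded through sulfur. O1-C4 rises to a double bond and C4-S7 drops to a single bond. O1 is now terminal, bonded to C4 alone.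

Counted from the reactant at its lowest located minimum: electronic energies, gas phase, geometries from B3LYP-D3(BJ)/def2-SVP throughout. From B3LYP-D3(BJ)/def2-SVP to B3LYP-D3(BJ)/def2-TZVP this step's barrier goes from 41.6 kcal/mol to 39.7 kcal/mol: by -1.9 kcal/mol. In its class, 253 steps computed alike, the same change comes to -2.3 kcal/mol in the median and to between -2.5 kcal/mol and -1.9 kcal/mol in eight of ten: this step lies at the upper edge of that span. The barrier at B3LYP-D3(BJ)/def2-TZVP of a next step computed alike is estimated by its barrier at B3LYP-D3(BJ)/def2-SVP with the class's median added, give or take 0.4 kcal/mol: eight of ten or more of the steps counted came within the allowance. By themselves this step's two barriers differ by 1.9 kcal/mol; after the median is added the sum, 39.3 kcal/mol, stands 0.4 kcal/mol away, within the allowance. This step belongs to the 253 steps counted.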